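The question asks, for the step `CO[C:5](=[CH2:9])[CH2:8][S@@:1](C)=[O:7]>>CO[C:5]([CH2:9][O:7][S:1]C)=[CH2:8]`, how high the barrier is, how long C9-O7 and C8-S1 are at the transition state, and where on the path that transition state lies.

At first sight the forecaster pictured one closed loop in which O7 would reach over to C9 as C8-S1 stretched. It reasoned that the process should need no intermediate.

As drawn, from left to right, this step is a [2,3]-sigmatropic rearrangement of an allylic sulfoxide or selenoxide (the Mislow-Evans type).

Read off the drawing, S1 in the reactant carries O7, a methyl group and C8. C8 is joined to C5, and C5 bears the methoxy group and the double bond to C9. In the product O7 stands between C9 and S1, S1 keeps its methyl group, and C5 has its double bond to C8. The methoxy group stays on C5 on both sides. So C9-O7 forms and C8-S1 breaks, C5-C8 rises to a double bond, C9-C5 drops to a single bond, and S1-O7 drops to a single bond. At the transition state the reacting atoms S1, O7, C9, C5 and C8 form a ring of five atoms.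

The forecaster thought the methoxy group on C5 should have only a weak polar influence since it would remain on an alkene carbon in both structures. It concluded that the barrier should lie in the normal range for the class. The forecaster reasoned that the product should keep only a weak oxygen-sulfur bond and lose the strongly polarised sulfur-oxygen double bond. It therefore expected the step to be mildly uphill. The forecaster argued that the cyclic overlap should keep bond making and bond breaking fairly synchronous. The forecaster concluded that the transition state should be central. The forecaster expected C8-S1 to be clearly stretched beyond a normal carbon-sulfur bond. The forecaster expected C9-O7 to be still long because oxygen would have to approach a carbon whose double bond was only partly broken.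

Take the bond that is lost. The calculated reactant has C8-S1 at 1.88 Å at the reactant end of the path. The path then passes through C8-S1 at 2.58 Å at the transition state. The forecast of 2.32 Å for C8-S1 is 0.26 Å shorter than the calculated value.

Now the bond that is made. The optimised product structure carries C9-O7 at 1.43 Å at the product end of the path. On the way there the path passes C9-O7 at 2.07 Å at the transition state. The forecast of 2.03 Å for C9-O7 is 0.04 Å shorter than the calculated value and counts as a hit.

Next comes the height of the barrier, the energy needed to reach that saddle point. Energies are given in electronic energy with zero-point energy at ωB97M-V/def2-TZVP//B3LYP-D3(BJ)/def2-SVP in the gas phase and a barrier is counted from the minimum at the reactant end of the path, unless something else is named. Keeping the structures of the saddle point and of the minima on both sides as B3LYP-D3(BJ)/def2-SVP gave them, the barrier in electronic energy with zero-point energy above the minimum at the reactant end of the path in the gas phase is 16.2 kcal/mol at B3LYP-D3(BJ)/def2-SVP, 24.4 kcal/mol at M06-2X/6-31G(d), 30.6 kcal/mol at M06-2X/def2-TZVP, 20.4 kcal/mol at PBE0-D3(BJ)/def2-SVP and 31.7 kcal/mol at ωB97M-V/def2-TZVP. The blind forecast of 21.0 kcal/mol for the barrier in electronic energy with zero-point energy above the minimum at the reactant end of the path at ωB97M-V/def2-TZVP//B3LYP-D3(BJ)/def2-SVP in the gas phase lies 10.7 kcal/mol under the calculated value.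

For the step as a whole the calculation gives a 5.9 kcal/mol reaction energy at ωB97M-V/def2-TZVP//B3LYP-D3(BJ)/def2-SVP in the gas phase, in electronic energy with zero-point energy, between the minima at the two ends of the path.

What remains is the position of the saddle point on the path, and here charges are IAO charges and bond orders are Wiberg bond orders in the IAO basis, at B3LYP-D3(BJ)/def2-SVP. The two bonds in question stand as C9-O7 with a bond order of 0.36 at the transition state and C8-S1 with a bond order of 0.29. The other three bonds of the ring are C5-C8 with a bond order of 1.44, C9-C5 with a bond order of 1.39 and S1-O7 with a bond order of 1.16. Turning to charge, S1 carries 1.05 e on S1 at the reactant end of the path, set beside 0.64 e on S1 at the transition state. The oxygen O7 carries -0.87 e on O7 at the reactant end of the path, set beside -0.68 e on O7 at the transition state. The path runs in one stage. C9-O7 has covered 37% of the way to its product bond order at the transition state, and C8-S1 has covered 65% of the way to its product bond order. By this measure bond breaking runs ahead of bond making, so the step is less synchronous than the forecaster expected. The two forming and breaking bonds have made 51% of their change in bond order on average. The blind forecast that the transition state would be central holds: the saddle point is central.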